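`CC[C:9]1=[CH:2][S:1][C:4](C)(C)[CH:8]=[CH:3]1>>CC/[C:9]([CH:2]=[S:1])=[CH:3]/[CH:8]=[C:4](C)C`

`CC(=O)[C:9]1=[CH:2][S:1][C:4](C)(C)[CH:8]=[CH:3]1>>CC(=O)/[C:9]([CH:2]=[S:1])=[CH:3]/[CH:8]=[C:4](C)C`

Taken from left to right as drawn, the one reaction is a six-electron ring opening of a 2H-thiopyran, in which the bond from sulfur to the saturated ring carbon breaks, to an open-chain thiocarbonyl compound with a cis middle double bond and so is the other.

Both reactions take the same ring skeleton to the same kind of chain, and the same atoms carry the change in each. On the left-hand side of the ethyl member and of the acetyl member stands a six-membered ring with one sulfur atom, two ring double bonds and two methyl groups on the saturated ring carbon. On the right-hand side of each stands an open chain, with a thiocarbonyl group at one end and the two methyl groups on the carbon at the other end. S1-C4 is lost, so the ring is open. S1-C2, C4-C8 and C3-C9 each rise to a double bond, and C9-C2 and C8-C3 each drop to a single bond. The one group that is changed sits on C9: an ethyl group in the ethyl member, an acetyl group in the acetyl member. On each side the group stands directly on an atom whose bonds change. C9 is bonded to C2 and to C3. S1, at one end of the broken bond, is joined to C2, next to C9.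

The reaction energies compared come from the single level B3LYP-D3(BJ)/def2-SVP, for the gas phase; right-hand side less left-hand side, taken between the reactant and the product, each at its lowest located minimum: that is either member's reaction energy; reaction energies are ranked with their signs, the more negative being the lower, and not ranked at 1.0 kcal/mol or less apart; the same structures, optimised at B3LYP-D3(BJ)/def2-SVP, are used for both kinds of energy, and the harmonic frequencies come from that level; the conditions behind a free energy are an ideal gas at 1 atm for each molecule, and 298.15 K.

In electronic energy the reaction energy of the ethyl member is 10.5 kcal/mol and that of the acetyl member 15.8 kcal/mol; the two differ by 5.3 kcal/mol, with the ethyl member the lower.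

In free energy, 7.7 kcal/mol is computed as the reaction energy of the ethyl member, 12.4 kcal/mol as that of the acetyl member; the two differ by 4.7 kcal/mol, with the ethyl member the lower.

The difference, the acetyl member's reaction energy less the ethyl member's, is what a formal exchange would cost or give: the acetyl member's reaction forwards together with the ethyl member's backwards.

The step from electronic energy to free energy changes the reaction energy of the ethyl member by -2.8 kcal/mol and that of the acetyl member by -3.4 kcal/mol; that takes the difference from +5.3 kcal/mol to +4.7 kcal/mol: a change of 0.6 kcal/mol.

For this class the count runs over 222 pairs, which draw on 205 reactions: the median shift of a reaction energy is 2.8 kcal/mol in size, the median change of a difference 0.3 kcal/mol; eight in ten differences change by 0.6 kcal/mol or less; 181 pairs can be ranked in electronic energy, and in free energy the ranking is unchanged in 171, reversed in none and lost, as too close, in 10; this pair is part of that count.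

If the pair is a new one of this class, the difference in free energy can be put equal to the one in electronic energy, a rule that is off by 0.6 kcal/mol or less eight times out of ten; of the 181 ranked pairs the ranking survives in 171; for a single reaction energy the median shift is 2.8 kcal/mol, two times the difference's 0.3 kcal/mol or more; the counts compare one setting with the other and give no verdict on the harmonic treatment.

In this pair the difference changes by 0.6 kcal/mol, within the rule's 0.6 kcal/mol; the ethyl member stays the lower member, in electronic energy and in free energy.

How often such an estimate holds was counted on some computed cases of the class; for further cases it may hold less often.

B3LYP-D3(BJ)/def2-SVP puts the electronic reaction energies too low: on the same geometries ωB97M-V/def2-TZVP gives +17.5 kcal/mol for the ethyl member and +22.5 kcal/mol for the acetyl member.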